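`C[Si](C)(C)[C:7](=[CH2:1])[CH2:4][S@:5](C)=[O:8]`

You need two bonds here, C1-O8 and C4-S5; look for their atoms in the reaction as drawn: `C[Si](C)(C)[C:7](=[CH2:1])[CH2:4][S@:5](C)=[O:8]>>C[Si](C)(C)[C:7]([CH2:1][O:8][S:5]C)=[CH2:4]`. The step drawn here, read from left to right, is a [2,3]-sigmatropic rearrangement of an allylic sulfoxide or selenoxide (the Mislow-Evans type).

What stands on the left? An allylic sulfoxide. The sulfur S5 carries a methyl group and the doubly bonded oxygen O8, and a single bond ties it to the methylene carbon C4. C4 is joined to C7, which carries a trimethylsilyl group and a double bond to the methylene end C1. As drawn, S5 is a stereocentre. And what stands on the right? An allylic sulfenate ester. Its sulfur has two single bonds, one to O8 and one to the methyl carbon, and it bears no stereo mark. O8 is bonded to C1, and C7 with its trimethylsilyl group is now doubly bonded to C4.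

Which bond is new? C1-O8 forms, joining the two ends of the five-atom chain O8, S5, C4, C7, C1. Which one is gone? C4-S5 breaks. What happens to the bonds between? C7-C4 rises to a double bond, C1-C7 drops to a single bond, and S5-O8 drops to a single bond. C1 and C4 each carry two hydrogens on both sides.

The two levels differ in how the energy is computed, not in the structures: the geometries are those of B3LYP-D3(BJ)/def2-SVP; all energies are electronic energies in the gas phase; a reaction energy is the difference between the reactant and the product, each at its lowest located minimum. This step's reaction energy reads -7.3 kcal/mol at B3LYP-D3(BJ)/def2-SVP and 3.7 kcal/mol at B3LYP-D3(BJ)/def2-TZVP: a shift of +11.0 kcal/mol; so the reaction energy changes sign with the level. Within the class, over 139 counted steps, the shift has its median at +11.6 kcal/mol; +6.5 kcal/mol to +13.0 kcal/mol holds eight of ten; among those counted, this step lies inside that span. On a further step of the class, the reaction energy at B3LYP-D3(BJ)/def2-TZVP is estimated as the one at B3LYP-D3(BJ)/def2-SVP plus 11.6 kcal/mol; 5.1 kcal/mol is the margin, that span's farthest reach from its median; that margin is on the change of level alone. For this step the rule yields -7.3 kcal/mol plus 11.6 kcal/mol, that is 4.3 kcal/mol; at B3LYP-D3(BJ)/def2-TZVP the calculation gives 3.7 kcal/mol, a gap of 0.6 kcal/mol, inside the margin.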